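`[H]/[N:8]=[CH:2]/N=N\[C:7](=O)[NH2:6]`

Take C2-N6, N8-C7, C7-N6 and C2-N8: which of these have to be made, which have to be broken, and which only change? Here is the reaction as drawn: `[H]/[N:8]=[CH:2]/N=N\[C:7](=O)[NH2:6]>>O=[C:7]1N=N[CH:2]([NH2:6])[NH:8]1`. The steps classed with this one are steps that start from one molecule, taken from a public data set and computed anew; they share one pattern of bonds with it: two carbon-nitrogen bonds form, a carbon-nitrogen bond breaks and a carbon-nitrogen double bond becomes a single bond. Membership goes by the changing bonds and by which of them share an atom, not by what else the molecule bears; the largest member has 10 non-hydrogen atoms.

What are you looking at on the left? An open chain with no ring in it. At one end stands N8, which bears a hydrogen and is double-bonded to C2. C2 bears a hydrogen of its own, and its other neighbour is the first nitrogen of a nitrogen-nitrogen double bond. The second nitrogen of that pair is bonded to C7. C7 is a carbonyl carbon, and it carries the amino nitrogen N6 at the far end of the chain.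

What happens at C7? C7-N6 breaks, and N8-C7 forms in its place. And at C2? C2-N6 forms, and C2-N8 drops to a single bond. How do the reacting atoms stand at the saddle point? C2, N6, C7 and N8 form a ring of four atoms there.

Now look at the right-hand side. The product has a five-membered ring, which N8-C7 closes. C2 now bears the amino group, and N8 now bears C2, C7 and its hydrogen.

Both barriers count from the minimum at the reactant end of the path, at B3LYP-D3(BJ)/def2-SVP in the gas phase, with geometries and harmonic frequencies of that level; in this class one molecule passes through the saddle point. The zero-point energy is the vibrational energy left at absolute zero; the saddle point's share less the starting point's is added to the electronic barrier. -0.3 kcal/mol: that is the correction of this step, whose barrier is 50.6 kcal/mol in electronic energy and 50.3 kcal/mol with zero-point energy. Four in five of 97 counted steps of the class show a correction from -3.4 kcal/mol to -1.0 kcal/mol, median -1.9 kcal/mol; this step's correction lies over that range. On a further step of the class take 1.9 kcal/mol off the electronic barrier and keep a margin of 1.5 kcal/mol: that held in at least four of five counted steps. 50.6 kcal/mol less 1.9 kcal/mol leaves 48.7 kcal/mol; computed: 50.3 kcal/mol; the gap, 1.6 kcal/mol, lies outside the margin.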